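Which bonds have to be made and broken, between which named atoms, in `CCC[C:9][N:8](C)C.C[SiH3:1]>>CCC[C@H:9]([N:8](C)C)[SiH2:1]C`? As drawn, from left to right, this step is an insertion of a singlet carbene into the Si-H bond of a hydrosilane. On the product side C9-Si1 and C9-H1 are new bonds and Si1-H1 is gone, with H1 passing from Si1 to C9. On the left stands `CCC[C:9][N:8](C)C`, the carbene: C9 is a two-coordinate carbon bonded to N8 of a dimethylamino group and to the end carbon of a propyl chain. Beside it stands `C[SiH3:1]`, methylsilane: Si1 carries one methyl group and three hydrogens, H1 among them. On the right stands one molecule, `CCC[C@@H:9]([SiH2:1]C)[N:8](C)C`, a silane with an amine nitrogen on the adjacent carbon. There C9 carries four different groups, namely the propyl chain, N8, Si1 and the former H1, and it is drawn as a stereocentre of one configuration. Si1 carries the methyl group, C9 and two hydrogens. Electronic energies in the gas phase are used throughout; the geometries come from B3LYP-D3(BJ)/def2-SVP and stay the same at both levels; reaction energies are differences between the separate, relaxed molecules of the two sides. This step's reaction energy is -46.4 kcal/mol at B3LYP/def2-SVP and -54.1 kcal/mol at B3LYP-D3(BJ)/def2-SVP: a shift of -7.7 kcal/mol. Among the 39 steps counted for this class, shifts run from -8.3 kcal/mol to -5.0 kcal/mol in eight cases of ten, with a median of -6.7 kcal/mol; this step is among those counted and lies inside that span. For a further step in this class, take 6.7 kcal/mol off the value at B3LYP/def2-SVP, and the result estimates that step's reaction energy at B3LYP-D3(BJ)/def2-SVP, allowing 1.7 kcal/mol, that span's farthest reach from its median; it is the shift's spread that the margin measures: how near either level comes to the true value is another matter. On this step: -46.4 kcal/mol less 6.7 kcal/mol gives -53.1 kcal/mol; the value computed at B3LYP-D3(BJ)/def2-SVP is -54.1 kcal/mol; the two values lie 1.0 kcal/mol apart, inside the margin.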